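`C[C:3](=[O:7])[N:8](C)[CH:5](C)C`

C3 carries a methyl group and a carbonyl oxygen, O7, and it is joined to N8, which bears a methyl group of its own and C5, the carbon of an isopropyl group that holds two methyl groups and one hydrogen: `C[C:3](=[O:7])[N:8](C)[CH:5](C)C>>C/[C:3]([O:7][CH:5](C)C)=[N:8]\C`. A class here gathers steps in which the same bonds change; in this step a carbon-oxygen bond forms, a carbon-nitrogen bond breaks, a carbon-nitrogen single bond becomes a double bond and a carbon-oxygen double bond becomes a single bond; its fellow members are steps that start from one molecule, from two public data sets, recomputed here. Of a structure only the changing bonds, and which of them have an atom in common, decide on membership; 10 non-hydrogen atoms is the largest member's size.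

What is the starting molecule? It is a tertiary amide. C3 is the carbonyl carbon, double-bonded to O7 and single-bonded to N8, and the three neighbours of N8 are all carbons. Neither O7 nor N8 bears a hydrogen, and every atom is drawn without a formal charge.

Which group changes its place? The isopropyl group passes from nitrogen to oxygen: C5-N8 breaks and C5-O7 forms in the same step.

What happens around C3? N8-C3 rises to a double bond and C3-O7 drops to a single bond.

What shape do the reacting atoms take at the saddle point? There C3, O7, C5 and N8 form a ring of four atoms.

What stands on the right? An imidate: O7 now bridges C3 and C5, and N8 has two neighbours, C3 and its methyl carbon.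

Barriers from the minimum at the reactant end of the path, in electronic energy, in the gas phase, on geometries optimised at B3LYP-D3(BJ)/def2-SVP. This step's barrier reads 71.3 kcal/mol at M06-2X/def2-TZVP and 67.8 kcal/mol at ωB97M-V/def2-TZVP, a move by -3.5 kcal/mol. The class's own record, 122 steps computed alike: a median move of -2.3 kcal/mol, eight of ten from -3.6 kcal/mol to -1.6 kcal/mol: this step lies inside that span. For a next step of this class computed alike, add the class's median to its barrier at M06-2X/def2-TZVP and allow 1.3 kcal/mol either way for the barrier at ωB97M-V/def2-TZVP: of the steps counted, eight of ten or more bear that out. On this step itself the barrier at M06-2X/def2-TZVP lies 3.5 kcal/mol from the one at ωB97M-V/def2-TZVP; the median added brings it to 69.0 kcal/mol, 1.2 kcal/mol away: within the allowance. This step is itself among the 122 steps counted.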